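In `COc1ccc([N+:1]([CH-:4][CH:3]=[CH2:9])=[CH2:7])cc1>>COc1ccc([N:1]2[CH:4]=[CH:3][CH2:9][CH2:7]2)cc1`, the nitrogen N1 carries a phenyl ring with a methoxy group para to it, and the two carbons that meet, C7 and C9, are both methylene ends with two hydrogens apiece.

As drawn, from left to right, this step is a 1,5-electrocyclisation of a C-vinyl azomethine ylide.

What is the molecule on the left? It is an open chain of five heavy atoms attached to that aryl group, running C7, N1, C4, C3, C9, with a methylene group at each end. C7 is doubly bonded to N1, and C9 is doubly bonded to C3. Between these two double bonds stands C4, joined to C3 by a single bond; each of these carbons has one hydrogen.

Where are the formal charges? The positive charge is drawn on N1, and the negative charge on the neighbouring C4, whose hydrogen is its sole substituent.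

What is the molecule on the right? It is a neutral five-membered ring holding one nitrogen and four carbons, with one double bond in the ring.

Which bonds differ between the two sides? One bond is new: C7-C9 forms and closes the ring. Nothing is lost outright between heavy atoms as drawn. N1-C7 drops to a single bond, C3-C9 drops to a single bond, and C4-C3 rises to a double bond.

Throughout this class one molecule becomes another; the two reaction energies told here are taken between the reactant and the product, each at its lowest located minimum, as the product side's energy less the reactant side's; a single level serves throughout, B3LYP-D3(BJ)/def2-SVP in the gas phase, for geometries and harmonic frequencies too; 298.15 K, every species an ideal gas at 1 atm. The correction of this step is +2.5 kcal/mol: its reaction energy is -40.2 kcal/mol in electronic energy and -37.7 kcal/mol in free energy. By itself the entropy term is +0.7 kcal/mol: no molecule is gained or lost, so little free motion is traded for vibration or back; zero-point energy and thermal enthalpy make up the other +1.8 kcal/mol of the correction. Whatever the class, over 14,077 computed steps in which one molecule becomes another, the largest with 26 non-hydrogen atoms, the median of the corrections is 0.0 kcal/mol and four in five fall between -1.7 kcal/mol and +2.8 kcal/mol; without a class to go by, the estimate is the electronic reaction energy itself, give or take 2.8 kcal/mol. The 124 steps counted for this class have their median correction at +2.7 kcal/mol, and four in five of the corrections lie between +2.1 kcal/mol and +3.2 kcal/mol; this step lies inside that range. To estimate the reaction energy in free energy of a further step of this class, add 2.7 kcal/mol to its electronic reaction energy and allow 0.6 kcal/mol, as far as that range reaches from the median; what the margin covers is the correction's spread, not the error of a reaction energy. On this step the coarser rule adds nothing: -40.2 kcal/mol against -37.7 kcal/mol computed, 2.5 kcal/mol apart, inside the coarser rule's margin of 2.8 kcal/mol. The class's rule on this step: -40.2 kcal/mol plus 2.7 kcal/mol gives -37.5 kcal/mol, 0.2 kcal/mol from the computed -37.7 kcal/mol, inside the class's margin of 0.6 kcal/mol; here the class's rule comes nearer.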